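`CO[C:3]1=[C:2](c2ccccn2)[CH2:5][N:7]=[N:8][CH2:9]1`

The bonds that have to be made and broken, C5-N7 and C9-N8 among them, carry their atom labels in the reaction as drawn: `CO[C:3]1=[C:2](c2ccccn2)[CH2:5][N:7]=[N:8][CH2:9]1>>CO[C:3]([C:2](c1ccccn1)=[CH2:5])=[CH2:9].[N:7]#[N:8]`. The step drawn here, read from left to right, is a retro-Diels-Alder loss of dinitrogen from a 3,6-dihydropyridazine to a diene. The left side is one neutral molecule with a six-membered ring that holds four carbon atoms and two adjacent nitrogen atoms. Within that ring, one double bond joins C2 and C3, a second joins N7 and N8, and the methylene carbons C5 and C9 link these two units. C3 carries a methoxy group through its oxygen. C2 carries a pyridine ring, attached at the carbon next to the pyridine nitrogen. The right side is two molecules: the open-chain diene `[CH2:9]=[C:3](OC)[C:2](=[CH2:5])c1ccccn1`, with C5 and C9 as its terminal methylene carbons and C2 and C3 as its inner carbons, and dinitrogen, made up of N7 and N8. C5-N7 and C9-N8 break, and the product side has no connection between atoms that were unconnected on the left. C5-C2 rises to a double bond, and C3-C9 rises to a double bond. C2-C3 drops to a single bond. N8-N7 rises to a triple bond. The energies are electronic, in the gas phase; reaction energies are differences between the separate, relaxed molecules of the two sides; the geometries come from B3LYP-D3(BJ)/def2-SVP and stay the same at both levels. The reaction energy of this step is -30.1 kcal/mol at B3LYP-D3(BJ)/def2-SVP, -37.2 kcal/mol at B3LYP-D3(BJ)/def2-TZVP, a shift of -7.1 kcal/mol. Within the class, over 345 counted steps, shifts run from -6.6 kcal/mol to -5.5 kcal/mol in eight cases of ten, with a median of -6.1 kcal/mol; this step, one of those counted, lies under that span. As to a further step of the class, take 6.1 kcal/mol off its reaction energy at B3LYP-D3(BJ)/def2-SVP to estimate the one at B3LYP-D3(BJ)/def2-TZVP, usually to within 0.6 kcal/mol, that span's farthest reach from its median; that margin is on the change of level alone. Worked on this step, -30.1 kcal/mol less 6.1 kcal/mol makes -36.2 kcal/mol; at B3LYP-D3(BJ)/def2-TZVP the calculation gives -37.2 kcal/mol; the two values lie 1.0 kcal/mol apart, outside the margin.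

How often such an estimate holds was counted on some computed cases of the class; for further cases it may hold less often.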